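`O=C(Cn1n[n:7][c:2](-[c:1]2[c:8]([CH3:6])cnc[cH:9]2)[c:10]1-[c:5]1cccc[cH:3]1)Nc1ccc(-c2ccccc2)cn1`
`CC(C)c1n[c:17](-[c:13]2c[nH]c(=O)c(Cl)c2)[n:16](-[c:15]2[cH:12]cnc[c:14]2C)[n:18]1`

The part that moves in each structure is a single bond between two aromatic rings: C1-C2 in `O=C(Cn1n[n:7][c:2](-[c:1]2[c:8]([CH3:6])cnc[cH:9]2)[c:10]1-[c:5]1cccc[cH:3]1)Nc1ccc(-c2ccccc2)cn1`, case A, and N16-C15 in `CC(C)c1n[c:17](-[c:13]2c[nH]c(=O)c(Cl)c2)[n:16](-[c:15]2[cH:12]cnc[c:14]2C)[n:18]1`, case B. Each shows the passage of two joined aromatic rings through a common plane. Both axes start from a pyridine ring, at the carbon opposite its nitrogen, and end in a five-membered ring that holds three nitrogen atoms. Both pyridine rings carry a methyl group, and both five-membered rings carry a further six-membered ring. The difference lies at the joint itself: in case A the five-membered ring offers carbon C2 to the bond, in case B nitrogen N16. The outer ring differs too, a phenyl ring in case A and a pyridone ring bearing chlorine in case B. The nitrogens of the five-membered ring also sit differently, three in a row in case A, two adjacent and one apart in case B. The neural network potential OrbMol v2 yielded both energies and geometries. We begin with case A. Of the four atoms beside the axis of case A, C8 bears a methyl group, C9 bears a hydrogen, C10 bears an aryl ring and N7 is bare. In the flat form of case A C8 lines up with N7, and C9 with C10. The course of the passage can be followed through its geometry. At the saddle point the twist of one ring against the other of case A comes to 4°; it is about 45° at the start and about 45° at the end. At the transition state the torsion angle C8-C1-C2-C10 of case A comes to 175°. Two contacts mark the passage, one on each side of the axis. Where C8 of case A passes N7, the nearest approach is H6···N7 at 2.58 Å. At the transition state, where C9 of case A meets C10, H9···C5 is down to 2.42 Å. The frame around the axis takes part in the motion. The angle C1-C2-C10 of case A moves from 128° through 130° at the saddle to 129°. C10-C5 of case A turns as well on the way. The energy of this path comes next. Barriers start from the starting minimum, in gas-phase electronic energy. The calculation shows a 2.3 kcal/mol barrier for case A. Each barrier comes from one starting conformer only. The end minus the start of case A is 0.1 kcal/mol, too little to call one the lower. The potential imitates ωB97M-V with def2-TZVPD. Case B takes the same course, now with a nitrogen at one end of the axis. Next to the axis of case B, N18 is bare, C17 bears an aryl ring, C12 bears a hydrogen and C14 bears a methyl group. Going through the plane brings C17 of case B past C12 and N18 past C14. The angle between the two ring planes of case B is about 60° at the start, 5° in the transition structure and about 60° at the end. At the saddle point, where C17 of case B meets C12, C13···H12 is down to 2.31 Å. C17-C13 of case B turns as well on the way. The path of this molecule involves a climb of 8.4 kcal/mol to the saddle point for case B. The end minus the start of case B is 0.3 kcal/mol, too little to call one the lower. Each molecule has a single located saddle point here, and others may exist. Which of the two axes demands the taller climb? The barrier of case B is 6.1 kcal/mol higher than that of case A. Away from the axis, case A carries on a nitrogen of its five-membered ring a chain with an amide leading to a pyridine ring with a phenyl group, while case B carries an isopropyl group on its five-membered ring. These are different molecules, so a gap in barrier need not come from the axis alone.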